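At the reactant end of the path every bond is still as drawn, and two molecules stand at the start: the diazo compound `CC[C:1](C)=[N+:6]=[N-:8]` and the alkyne `C1CC1[C:9]#[CH:4]`. Written with labels on the reacting atoms, the step is `CC[C:1](C)=[N+:6]=[N-:8].C1CC1[C:9]#[CH:4]>>CC[C@:1]1(C)[N:6]=[N:8][CH:4]=[C:9]1C1CC1`. As drawn, from left to right, this step is a 1,3-dipolar cycloaddition of a diazo compound to an alkyne.

In the diazo compound a chain of three atoms runs C1, N6, N8. C1 is a carbon that bears two alkyl groups, one ethyl and one methyl, and it carries no hydrogen. N6 bears the formal positive charge and N8 the formal negative charge, and N8 stands at the open end of the chain. In the alkyne, C9 and C4 are joined by the triple bond. C9 bears a cyclopropyl group, a ring of three carbon atoms, and C4 is the terminal carbon, with one hydrogen.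

Two new bonds are made, and each joins one end of the diazo chain to one end of the alkyne. C1-C9 forms between the carbon with the ethyl and methyl groups and the carbon with the cyclopropyl group. N8-C4 forms between the terminal nitrogen and the terminal alkyne carbon. No bond between the reacting atoms is lost as drawn. C1-N6 drops to a single bond, and C9-C4 drops to a double bond. N6-N8 is drawn as a double bond in both the reactant and the product.

In the product `CC[C@:1]1(C)[N:6]=[N:8][CH:4]=[C:9]1C1CC1` the ring runs from C1 through N6, N8, C4 and C9 back to C1, and N6 and N8 are neutral as drawn. C1 now holds four different groups, namely ethyl, methyl, N6 and C9, and it is drawn with one defined configuration. C9 keeps the cyclopropyl group and stands next to C1 in the ring. C4 keeps its hydrogen and is bonded to N8. At the saddle point between these two ends, C1, N6, N8, C4 and C9 form a ring of five atoms.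

A bond's progress is the share made of its change in Wiberg bond order from end to end of the path; the energies, electronic, in the gas phase, at B3LYP-D3(BJ)/def2-SVP, count from the complex of the two partners. 15.5 kcal/mol up to the saddle point, -51.7 kcal/mol from end to end of the path. The saddle point has C1-C9 at 2.30 Å (bond order 0.27) and N8-C4 at 2.28 Å (bond order 0.27). The 233 steps of its class, computed alike, have a median of 27% for how far the two forming bonds have come at the saddle point, and eight of ten lie between 23% and 30%; here it is 26% on the mean: this step lies inside that span. Up to a reaction energy of -44.0 kcal/mol, their median, these steps make up the more downhill half, with saddle points at a median of 25%; the other half at 28%: in this class the bonds have come less far at the saddle points of the more downhill steps; this step is of the more downhill half. From class to class: of the 87 classes computed alike, the third whose median reaction energies are the most downhill (-107.9 kcal/mol to -31.5 kcal/mol) has its classes' saddle points at a median of 27%, the middle third 39%, the third at the uphill end (-9.5 kcal/mol to +39.7 kcal/mol) 51%; this step's class, at -44.0 kcal/mol, is of the first third; for related steps textbooks know this direction, the more downhill the earlier the saddle point, as the Hammond postulate. A next step of this step's class has 4 points to allow for around the class's median: eight of ten or more of its steps keep within that; less far the more downhill that next step is.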